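In `C[C:2](C)=[C:8]=O`, C2 carries two methyl groups and is doubly bonded to C8, which also bears a doubly bonded oxygen. In `CSC=[C:9]=[O:3]`, C9 is doubly bonded to O3 and to a carbon bearing a hydrogen and a methylthio group, so the sulfur stands one atom away from C9. In `CS/C=[C:9]1\[O:3][C:8](=O)[C:2]1(C)C`, C2, C8, O3 and C9 make up a ring of four atoms. C2-C9 forms and C8-O3 forms. C2-C8 drops to a single bond, and C9-O3 drops to a single bond. The double bond from C9 to the methylthio-bearing carbon remains outside the ring, and C8 retains its doubly bonded oxygen.

The step drawn here, read from left to right, is a [2+2] cycloaddition of two ketenes to a 4-alkylidene beta-lactone (the diketene type).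

How high is the saddle point of this step? And how far does that number move with the kind of energy, with the method and with the surrounding medium?

In what follows, barriers are counted from the separated molecules; unless something else is named they are given in electronic energy, in the gas phase, at ωB97M-V/def2-TZVP//B3LYP-D3(BJ)/def2-SVP. The calculation assigns this step a 15.9 kcal/mol barrier in electronic energy above the separated molecules at ωB97M-V/def2-TZVP//B3LYP-D3(BJ)/def2-SVP in the gas phase. Next in line comes a 17.6 kcal/mol barrier in electronic energy with zero-point energy above the separated molecules at ωB97M-V/def2-TZVP//B3LYP-D3(BJ)/def2-SVP in the gas phase.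

The enthalpy of activation is the heat content of the saddle point, counted from that of the separated molecules. For this quantity the step has a 16.6 kcal/mol barrier in enthalpy above the separated molecules at ωB97M-V/def2-TZVP//B3LYP-D3(BJ)/def2-SVP in the gas phase.

Free energy comes in four variants, from two treatments of the low modes and two standard states. The first pair consists of a 30.9 kcal/mol barrier in free energy (harmonic, 1 atm) above the separated molecules at ωB97M-V/def2-TZVP//B3LYP-D3(BJ)/def2-SVP in the gas phase and a 29.0 kcal/mol barrier in free energy (harmonic, 1 M) above the separated molecules at ωB97M-V/def2-TZVP//B3LYP-D3(BJ)/def2-SVP in the gas phase. The second pair consists of a 31.3 kcal/mol barrier in free energy (low modes after Grimme, 1 atm) above the separated molecules at ωB97M-V/def2-TZVP//B3LYP-D3(BJ)/def2-SVP in the gas phase and a 29.4 kcal/mol barrier in free energy (low modes after Grimme, 1 M) above the separated molecules at ωB97M-V/def2-TZVP//B3LYP-D3(BJ)/def2-SVP in the gas phase.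

The structures now stay fixed while the method varies. The barrier in electronic energy above the separated molecules in the gas phase, always with the saddle point and the minima on both sides as optimised at B3LYP-D3(BJ)/def2-SVP, comes to 13.2 kcal/mol at B3LYP-D3(BJ)/def2-SVP, 19.1 kcal/mol at B3LYP/6-31G(d), 9.9 kcal/mol at PBE0-D3(BJ)/def2-SVP, 15.8 kcal/mol at ωB97X-D/6-311+G(d,p) and 15.9 kcal/mol at ωB97M-V/def2-TZVP. Taken one at a time, set against B3LYP-D3(BJ)/def2-SVP, B3LYP/6-31G(d)//B3LYP-D3(BJ)/def2-SVP raises the barrier, counted from the separated molecules, by 5.8 kcal/mol, both in electronic energy in the gas phase. Next, set against B3LYP-D3(BJ)/def2-SVP, PBE0-D3(BJ)/def2-SVP//B3LYP-D3(BJ)/def2-SVP lowers the barrier, counted from the separated molecules, by 3.3 kcal/mol, both in electronic energy in the gas phase. Finally, set against B3LYP-D3(BJ)/def2-SVP, ωB97X-D/6-311+G(d,p)//B3LYP-D3(BJ)/def2-SVP raises the barrier, counted from the separated molecules, by 2.5 kcal/mol, both in electronic energy in the gas phase.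

The medium comes last, in four cases from two continuum models and two solvents. Going from the gas phase to a conductor-like polarizable continuum model of acetonitrile at B3LYP-D3(BJ)/def2-SVP, in electronic energy, lowers the barrier, counted from the separated molecules, by 6.0 kcal/mol, and going from the gas phase to the SMD (solvation model based on density) continuum model of acetonitrile at B3LYP-D3(BJ)/def2-SVP, in electronic energy, lowers the barrier, counted from the separated molecules, by 5.9 kcal/mol. For the other solvent, going from the gas phase to a conductor-like polarizable continuum model of toluene at B3LYP-D3(BJ)/def2-SVP, in electronic energy, lowers the barrier, counted from the separated molecules, by 3.1 kcal/mol, and going from the gas phase to the SMD (solvation model based on density) continuum model of toluene at B3LYP-D3(BJ)/def2-SVP, in electronic energy, lowers the barrier, counted from the separated molecules, by 2.0 kcal/mol.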